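The bonds that have to break in `CC(=O)OCc1ccc(-[n:5]2[n:2][n:1][c:6](C)[n:8]2)cc1>>CC(=O)OCc1ccc([N-:5][N+:8]#[C:6]C)cc1.[N:2]#[N:1]` are C6-N1 and N5-N2, and the bonds that have to be built up to triple bonds, as drawn, are C6-N8 and N2-N1. The step drawn here, read from left to right, is a loss of dinitrogen from a 2,5-disubstituted tetrazole to a nitrile imine. The reactant `CC(=O)OCc1ccc(-[n:5]2[n:2][n:1][c:6](C)[n:8]2)cc1` contains a five-membered ring of four nitrogen atoms and one carbon atom, and the ring runs in the sequence N5, N2, N1, C6, N8 and closes back on N5. C6 is the single carbon atom of this ring. It is bonded to N1 and N8 and bears a methyl group. N5 bears the one substituent on a ring nitrogen, a benzene ring attached through one of its carbon atoms. N2, N1 and N8 carry no substituent. Para to the attachment at N5, the benzene ring carries a methylene group, and that methylene group is bonded to the single-bonded oxygen of an acetate ester. The pair N2 and N1 lies between N5 and C6 on one side of the ring, while N8 alone lies between them on the other. The two bonds that break therefore stand at the two ends of that pair, N5-N2 at one end and C6-N1 at the other. One reactant molecule gives two product molecules. The pair N2 and N1 becomes dinitrogen, `N#N`. The other product, `C[C:6]#[N+:8][N-:5]c1ccc(COC(C)=O)cc1`, is an open chain of C6, N8 and N5, with a methyl group on C6, a triple bond from C6 to N8, a formal positive charge on N8, and a formal negative charge on N5, which still bears the benzene ring. The acetate ester and the methylene group are drawn identically on both sides. Counted from the minimum at the reactant end of the path; in this class one molecule passes through the saddle point; all at B3LYP-D3(BJ)/def2-SVP, geometries and harmonic frequencies too, as an ideal gas at 298.15 K and 1 atm. The Gibbs free energy of activation is the electronic barrier plus the changes in zero-point energy and thermal enthalpy, plus the entropy term, which is minus the temperature times the change in entropy. The barrier goes from 38.9 kcal/mol in electronic energy to 34.7 kcal/mol in free energy: by -4.2 kcal/mol. By itself the entropy term is -1.2 kcal/mol: on one molecule's way to the saddle point, translation and nearly all rotation stay as they were. In the 56 reactions counted for this class the median correction is -4.3 kcal/mol, four in five from -4.9 kcal/mol to -3.9 kcal/mol; here it lies inside that range. Among these reactions a correction of -4.3 kcal/mol brought the electronic barrier to the one in free energy, within a margin of 0.6 kcal/mol, in at least four cases in five. What the median correction gives here, 34.6 kcal/mol, misses the computed 34.7 kcal/mol by 0.1 kcal/mol: inside the margin.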